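`Fc1ccc([C@H:6]([CH2:3][CH:7]=[CH2:9])[CH:8]=[CH2:4])cc1`

Six carbon atoms carry every change of bonding in this rearrangement: C6, C3, C7, C9, C4 and C8. In the reactant `Fc1ccc([C@H:6]([CH2:3][CH:7]=[CH2:9])[CH:8]=[CH2:4])cc1` the stereocentre C6 bears the fluorophenyl ring, the vinyl group C8-C4 and the allyl chain that begins at C3. C3-C6 breaks and C9-C4 forms between the two terminal methylene carbons. C9-C7 and C8-C4 each drop to a single bond, while C7-C3 and C6-C8 each rise to a double bond. The product `Fc1ccc(/[CH:6]=[CH:8]\[CH2:4][CH2:9][CH:7]=[CH2:3])cc1` has the C6-C8 double bond attached directly to the aryl ring, with a new terminal alkene at C7-C3. At the saddle point the reacting atoms form a ring of six atoms in a boat shape.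

The saddle point and the minima on both sides were optimised at B3LYP-D3(BJ)/def2-SVP; every other level treated below is a single point on those structures. How high is the barrier at each level? What reaction energy does each level assign? By how much does each barrier differ from that of the geometry's own level?

As to convention, energies are given in electronic energy at B3LYP-D3(BJ)/def2-SVP in the gas phase, unless something else is named, and a barrier is counted from the reactant at its lowest located minimum. For the climb to the boat saddle point, with the saddle point and the minima on both sides kept as optimised at B3LYP-D3(BJ)/def2-SVP, the barrier in electronic energy above the reactant at its lowest located minimum in the gas phase comes to 37.8 kcal/mol at B3LYP-D3(BJ)/def2-SVP, 37.4 kcal/mol at B3LYP-D3(BJ)/def2-TZVP, 44.8 kcal/mol at M06-2X/6-31G(d), 47.6 kcal/mol at ωB97X-D/def2-SVP and 47.1 kcal/mol at ωB97X-D/def2-TZVP.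

The reaction energies form a separate series. The geometry's own level yields a reaction energy in electronic energy between the separate, relaxed molecules of the two sides at B3LYP-D3(BJ)/def2-SVP in the gas phase that comes to -4.4 kcal/mol. With the triple-zeta basis set the result is a reaction energy in electronic energy between the separate, relaxed molecules of the two sides at B3LYP-D3(BJ)/def2-TZVP//B3LYP-D3(BJ)/def2-SVP in the gas phase that comes to -3.6 kcal/mol. The next single point returns a reaction energy in electronic energy between the separate, relaxed molecules of the two sides at M06-2X/6-31G(d)//B3LYP-D3(BJ)/def2-SVP in the gas phase that comes to -4.1 kcal/mol. The remaining two levels supply a reaction energy in electronic energy between the separate, relaxed molecules of the two sides at ωB97X-D/def2-SVP//B3LYP-D3(BJ)/def2-SVP in the gas phase that comes to -3.8 kcal/mol and a reaction energy in electronic energy between the separate, relaxed molecules of the two sides at ωB97X-D/def2-TZVP//B3LYP-D3(BJ)/def2-SVP in the gas phase that comes to -3.1 kcal/mol.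

The shifts of the barrier are taken in the same order of levels. To begin, set against B3LYP-D3(BJ)/def2-SVP, B3LYP-D3(BJ)/def2-TZVP//B3LYP-D3(BJ)/def2-SVP moves the barrier, counted from the reactant at its lowest located minimum, by 0.4 kcal/mol, which counts as about the same, both in electronic energy in the gas phase. Next, set against B3LYP-D3(BJ)/def2-SVP, M06-2X/6-31G(d)//B3LYP-D3(BJ)/def2-SVP raises the barrier, counted from the reactant at its lowest located minimum, by 7.0 kcal/mol, both in electronic energy in the gas phase. Then, set against B3LYP-D3(BJ)/def2-SVP, ωB97X-D/def2-SVP//B3LYP-D3(BJ)/def2-SVP raises the barrier, counted from the reactant at its lowest located minimum, by 9.8 kcal/mol, both in electronic energy in the gas phase. Finally, set against B3LYP-D3(BJ)/def2-SVP, ωB97X-D/def2-TZVP//B3LYP-D3(BJ)/def2-SVP raises the barrier, counted from the reactant at its lowest located minimum, by 9.3 kcal/mol, both in electronic energy in the gas phase.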